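A: Start with the bonds. In `CO/[CH:5]=[CH:1]\[CH2:2][O:4][CH:6]=[CH2:9]` one new bond, C9-C5, forms between the two carbon ends, and O4-C2 breaks.
B: And the four bonds between those ends?
A: They are read straight off the drawings. C6-O4 rises to a double bond. C2-C1 rises to a double bond. C9-C6 drops to a single bond. C1-C5 drops to a single bond. What comes out is `CO[C@H:5]([CH2:9][CH:6]=[O:4])[CH:1]=[CH2:2]`, with the methoxy group still on C5.
B: What shape do the reacting atoms take at the saddle point?
A: They form a ring of six atoms, a boat. The saddle point and the minima on both sides were optimised at B3LYP-D3(BJ)/def2-SVP in the gas phase. Every other level is a single point on those structures.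
B: Then my questions are these. How high is the barrier at the geometry's own level? What does each of the other levels give for it? Which way does each shift go, and by how much?
A: The convention comes before any energy: unless something else is named, an energy here is an electronic energy at B3LYP-D3(BJ)/def2-SVP in the gas phase, and a barrier is counted from the reactant at its lowest located minimum.
B: Good. Now the geometry's own level.
A: For this boat the calculation finds a barrier of 31.2 kcal/mol in electronic energy above the reactant at its lowest located minimum at B3LYP-D3(BJ)/def2-SVP in the gas phase.
B: Next, the level whose name differs only by the missing correction term.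
A: That single point yields a barrier of 33.2 kcal/mol in electronic energy above the reactant at its lowest located minimum at B3LYP/def2-SVP//B3LYP-D3(BJ)/def2-SVP in the gas phase.
B: And the remaining level?
A: It returns a barrier of 38.7 kcal/mol in electronic energy above the reactant at its lowest located minimum at M06-2X/def2-TZVP//B3LYP-D3(BJ)/def2-SVP in the gas phase.
B: The reaction energies, in the same order of levels?
A: At the geometry's own level the step has a reaction energy of -11.9 kcal/mol in electronic energy between the separate, relaxed molecules of the two sides at B3LYP-D3(BJ)/def2-SVP in the gas phase. The second level comes to a reaction energy of -11.6 kcal/mol in electronic energy between the separate, relaxed molecules of the two sides at B3LYP/def2-SVP//B3LYP-D3(BJ)/def2-SVP in the gas phase. The third puts it at a reaction energy of -11.5 kcal/mol in electronic energy between the separate, relaxed molecules of the two sides at M06-2X/def2-TZVP//B3LYP-D3(BJ)/def2-SVP in the gas phase.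
B: Now the shifts of the barrier against the geometry's own level.
A: In the computed numbers, going from B3LYP-D3(BJ)/def2-SVP to B3LYP/def2-SVP//B3LYP-D3(BJ)/def2-SVP, in electronic energy in the gas phase, raises the barrier, counted from the reactant at its lowest located minimum, by 2.0 kcal/mol.
B: And for the other level?
A: There, going from B3LYP-D3(BJ)/def2-SVP to M06-2X/def2-TZVP//B3LYP-D3(BJ)/def2-SVP, in electronic energy in the gas phase, raises the barrier, counted from the reactant at its lowest located minimum, by 7.5 kcal/mol.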